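How do these two molecules join, by which two paths, and how high is the barrier on each?

Let us start with what the drawings show. The first molecule is `C[c:8]1o[c:6](C)[cH:3][cH:7]1`: a five-membered ring with one oxygen in it. C8 and C6 both stand next to that oxygen, and each carries a methyl group. C7 and C3 lie between them, each with one hydrogen. The second molecule is `COC(OC)[CH:5]=[O:9]`. Its C5 is double-bonded to O9 and carries one hydrogen and a dimethoxymethyl group.

Now put the two together as the reaction is drawn: `C[c:8]1o[c:6](C)[cH:3][cH:7]1.COC(OC)[CH:5]=[O:9]>>COC(OC)[C@@H:5]1[C@:8]2(C)O[C@@:6](C)([CH:3]=[CH:7]2)[O:9]1`. Two bonds form, C8-C5 and C6-O9. In the drawing, C5-O9 drops to a single bond, C8-C7 and C3-C6 drop to single bonds, and C7-C3 rises to a double bond. C8, with its methyl group, is now joined to C5, and the old ring oxygen bridges C8 and C6.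

Where is the fork, then? Both paths make exactly these bonds, and at the transition state the reacting atoms form a ring of six atoms on each. The paths go by name: one is exo, the other endo, and the name goes by the dimethoxymethyl group on C5. The exo path leads to `COC(OC)[C@H]1O[C@]2(C)C=C[C@@]1(C)O2`, the endo path to `COC(OC)[C@H]1O[C@@]2(C)C=C[C@]1(C)O2`. These two products have the same connections and differ in configuration.

What would one expect from the structures alone? The forecaster reasoned that the saturated dimethoxymethyl group would offer the endo arrangement no extra help. It pictured that group beneath the ring on the endo path, in contact with the ring face. It thought that on the exo path the group would stay clear of the ring, with only the hydrogen on C5 beneath it. It judged that the added contact would raise the endo barrier. The forecaster expected that the exo path would have the lower barrier. It assumed that a methoxy group could rotate away from the contact, and it guessed a figure for the gap between the two barriers.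

Now for the energies. The setting, unless another is named: electronic energy, ωB97M-V/def2-TZVP//B3LYP-D3(BJ)/def2-SVP, the gas phase, with a barrier measured from the separated molecules. The blind forecast that the exo path would have the lower barrier does not hold: the barrier in electronic energy above the separated molecules at ωB97M-V/def2-TZVP//B3LYP-D3(BJ)/def2-SVP in the gas phase on the endo path, 16.8 kcal/mol, is lower than that on the exo path, 18.0 kcal/mol. Then the size of the gap: the blind forecast of 1.5 kcal/mol for the gap by which the exo path would lie below the other, both barriers taken in electronic energy above the separated molecules at ωB97M-V/def2-TZVP//B3LYP-D3(BJ)/def2-SVP in the gas phase, came out 2.7 kcal/mol too large. In the calculation, the barrier in electronic energy above the separated molecules at ωB97M-V/def2-TZVP//B3LYP-D3(BJ)/def2-SVP in the gas phase of the endo path lies 1.2 kcal/mol below that of the exo path. The endo path is favoured over the exo path, of the paths computed.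

What do the two transition states look like? A word on terms comes before we read them: the bond orders are of Wiberg's kind, in the IAO basis, at B3LYP-D3(BJ)/def2-SVP. The transition state is central in both paths. Take the two forming bonds path by path. For the exo path, C8-C5 is further along than C6-O9 at the exo transition state. For the endo path, C8-C5 is further along than C6-O9 at the endo transition state. Setting the two optimised structures side by side, the two paths are about the same in the C8-C5 distance, the C6-O9 distance, the mean share of their change in bond order that the two forming bonds have made and the synchronicity, all at the transition state.

Next, the products. The reaction energy in electronic energy between the separate, relaxed molecules of the two sides at ωB97M-V/def2-TZVP//B3LYP-D3(BJ)/def2-SVP in the gas phase on the exo path, -5.8 kcal/mol, and that on the endo path, -5.4 kcal/mol, are about the same.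

Finally, the geometry's own level: the barrier in electronic energy above the separated molecules at B3LYP-D3(BJ)/def2-SVP in the gas phase on the exo path, 16.3 kcal/mol, and that on the endo path, 15.3 kcal/mol, are about the same.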